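`C[C:6](C)=[S+:8][O-:5].O=[N+]([O-])c1ccc([C:1]#[CH:3])cc1`

Two methyl groups on C6 and a para-nitrophenyl ring on C1 are what the drawing places at the carbon atoms that react: `C[C:6](C)=[S+:8][O-:5].O=[N+]([O-])c1ccc([C:1]#[CH:3])cc1>>C[C:6]1(C)[S:8][O:5][CH:3]=[C:1]1c1ccc([N+](=O)[O-])cc1`. As drawn, from left to right, this step is a 1,3-dipolar cycloaddition of a sulfine (a thiocarbonyl oxide) to an alkyne.

The left side holds two molecules. The sulfine is a chain of three atoms, C6, S8 and O5, with a double bond between C6 and S8, a formal positive charge on S8 and a formal negative charge on O5. The triple bond of the alkyne, C1-C3, is terminal: C3 carries one hydrogen, and the nitro group of the ring stands para to C1. The right side holds one molecule, a five-membered ring made of C6, S8, O5, C3 and C1. Two bonds form. C6-C1 forms between the dimethyl-bearing carbon of the sulfine and the aryl-bearing carbon of the alkyne, and O5-C3 forms between the oxygen of the sulfine and the terminal carbon of the alkyne. No drawn bond breaks: C6-S8 drops to a single bond, and C1-C3 drops to a double bond. The formal charges on S8 and O5 are gone on the product side. C6 is a quaternary carbon in the product, and C3 is an alkene carbon bearing oxygen. One orientation of the addition is drawn, the one in which the substituted ends of the two molecules meet.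

Both reaction energies are differences between the separate, relaxed molecules of the two sides, product side less reactant side; throughout this class two molecules become one; the level is B3LYP-D3(BJ)/def2-SVP in the gas phase, for geometries and harmonic frequencies too. A correction of +4.5 kcal/mol leads from this step's reaction energy of -57.6 kcal/mol in electronic energy to -53.1 kcal/mol with zero-point energy. Zero-point energy is what vibrations hold even at absolute zero; one molecule made from two has more vibrations than the two had together. Across all classes, over 22,029 computed steps in which two molecules become one (none larger than 28 non-hydrogen atoms), the corrections centre on a median of +4.5 kcal/mol, with four in five between +3.4 kcal/mol and +5.6 kcal/mol; so a step of no known class is estimated by its electronic reaction energy plus 4.5 kcal/mol, with 1.1 kcal/mol as the margin. That count is mostly of cycloadditions, though, and a whole class of any kind can lie outside its margin. In this class by itself 679 steps are counted: a median correction of +4.3 kcal/mol, with four in five from +3.8 kcal/mol to +4.8 kcal/mol; the step told here stands inside that range. On a further step of the class the estimate of the reaction energy with zero-point energy is its electronic reaction energy plus 4.3 kcal/mol, give or take 0.5 kcal/mol, as far as that range reaches from the median; neither margin says how accurate a reaction energy is at this level: each measures the spread of the correction. For this step the coarser estimate, -53.1 kcal/mol, meets the computed value to the tenth. With the class's median instead, -57.6 kcal/mol plus 4.3 kcal/mol makes -53.3 kcal/mol, 0.2 kcal/mol away from the computed -53.1 kcal/mol, inside the class's margin of 0.5 kcal/mol; the nearer estimate is the coarser one. The def2-SVP basis is too small for the bonds of oxidised sulfur. With the geometries unchanged, a better level, ωB97M-V/def2-TZVP, gives this step an electronic reaction energy of -45.6 kcal/mol.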